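`[CH2:1]1[CH2:2][CH2:5][CH2:4][CH2:6][CH:7]1[C:3]1=Nc2c([C@@H](N1Cc1ccccc1)c1ccccc1)ccc(c2)OC`

I start at the methoxy group. It sits on a benzene ring. I walk along that ring to the fused ring, which holds a pair of nitrogens. One nitrogen carries a benzyl group. The carbon beside it carries a phenyl group. Between the nitrogens lies C3. C3 has a double bond to the other nitrogen and a single bond to C7. There my walk ends, at a saturated carbocycle: C7-C1-C2-C5-C4-C6, with C6 bonded back to C7. That ring is the part that moves. No bond forms or breaks: this is a cyclohexane ring leaving its chair. I need to name where my numbers come from. The neural network potential OrbMol v2 gave the energies and structures. In the chair, C3 on C7 is equatorial.

The forecaster began from the parent ring, a plain saturated carbocycle with a single substituent. Leaving the chair meant passing a half-chair-like region where several torsions were forced toward eclipsing, and the twist-boat beyond it kept some torsional strain and a little cross-ring crowding. The forecaster then looked at C3, the flat amidine carbon on C7, and judged that the benzyl group and the ring nitrogen crowded it already at the start. In the twist-boat, the forecaster reasoned, C3 could take an isoclinal position and the torsions around C7 could loosen, relieving a little of the benzyl contact and offsetting some of the ring's strain. The same flexibility promised a marginally lower barrier, though the bulky group passing through the flattened region at C7 might return part of that gain. The phenyl and methoxy groups seemed too remote to matter, apart from weak dispersion contact with the benzyl group. The forecaster therefore committed to values just under those of the parent ring.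

Now I turn to the calculation. From the chair the ring passes to a twist-boat. The ring's puckering amplitude goes from 0.58 Å in the chair to 0.60 Å at the transition state and to 0.80 Å in the twist-boat. The measure is gas-phase electronic energy, from the starting minimum, save where noted. I go to the saddle first, and the ring makes a climb of 11.3 kcal/mol in electronic energy to the saddle point. The path was followed from a single starting conformer. On the barrier in electronic energy the forecaster said 10.6 kcal/mol, which is 0.7 kcal/mol too low. I set beside it a free energy barrier of 11.2 kcal/mol at 298 K (Grimme's treatment of low modes). Then I go on to the end of the path. Counted from the start, the final form is 5.8 kcal/mol higher in electronic energy. The guess for end minus start in electronic energy, 5.4 kcal/mol, lay 0.4 kcal/mol too low. In free energy at 298 K the end lies at 5.6 kcal/mol against the start. The potential imitates ωB97M-V in def2-TZVPD. I note a barrier of 5.5 kcal/mol in electronic energy for the way back. Other ways out of this chair, and the other chair, were not computed.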